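Start with what is on the page. The alkyne `[CH:7]#[C:6]Cc1cccc(Cl)c1` has two different ends: C7 carries a lone hydrogen, while C6 carries a methylene group, and that methylene leads to a benzene ring with a chlorine in the meta position. The boron partner `C[B:9](Cl)[Cl:1]` has B9 holding a methyl group and two chlorines, and Cl1 is one of those two. As drawn, the reaction is `Clc1cccc(C[C:6]#[CH:7])c1.C[B:9](Cl)[Cl:1]>>C[B:9](Cl)/[CH:7]=[C:6](/Cc1cccc(Cl)c1)[Cl:1]`.

As drawn, from left to right, this step is a haloboration of an alkyne, boron and the halogen adding to one side over four centres.

Reading the two sides against each other, C7-B9 forms, C6-Cl1 forms and B9-Cl1 breaks. C7-C6 is drawn triple on the left and double on the right. On the product side B9 keeps its methyl group and its other chlorine, C7 keeps its hydrogen, and the ring chlorine stays where it was. The path runs in one stage.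

Before any figures, a note on what they are: what follows is electronic energy at B3LYP-D3(BJ)/def2-SVP in the gas phase, with each barrier counted from the complex of the two partners, wherever nothing else is named. In the same way, by bond order is meant the Wiberg bond order in the IAO basis, by charge the IAO charge.

The atoms to watch are C7 and B9, then Cl1 with its old neighbour B9 and its new neighbour C6. 25% of the way along the stretch of the path in which the bonds change, the electronic energy at B3LYP-D3(BJ)/def2-SVP in the gas phase lies 14.8 kcal/mol above the complex of the two partners; C7-B9 measures 1.76 Å (bond order 0.58), C6-Cl1 measures 2.65 Å (0.06), B9-Cl1 measures 1.91 Å (0.87).

Where does the transition state lie along this stretch? The transition state lies at 33% of the stretch of the path in which the bonds change. Getting over it costs a barrier that comes to 16.1 kcal/mol in electronic energy above the complex of the two partners at B3LYP-D3(BJ)/def2-SVP in the gas phase. A second calculation gives a barrier that comes to 18.4 kcal/mol in electronic energy above the complex of the two partners at ωB97M-V/def2-TZVP//B3LYP-D3(BJ)/def2-SVP in the gas phase.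

How far have the three drawn bonds moved at that saddle point? The three forming and breaking bonds have made 42% of their change in bond order at the transition state, on average: by that measure (under 40% early, over 60% late) it is central; where it lies on the way, in per cent of the stretch, is another measure. Which of the two new bonds stands further on there, C7-B9 or C6-Cl1? At the transition state, C7-B9 is further along than C6-Cl1. How does the breaking bond compare with C7-B9 at the same place? At the transition state, B9-Cl1 is less advanced than C7-B9.

Over the whole path, do the bonds change together or one after the other? Along the path C6-Cl1 lags behind C7-B9, and along the path B9-Cl1 lags behind C7-B9. For the remaining pair, along the path C6-Cl1 and B9-Cl1 change together. On the boron-carbon side, C7-B9 has made half of its change by 24% of the stretch of the path in which the bonds change. On the chlorine side, C6-Cl1 has made half of its change by 43% of that stretch, and B9-Cl1 has made half of its change by 43% of that stretch.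

Now back to Cl1 and its two partners, B9 and C6, along with C7. 75% of the way along the stretch of the path in which the bonds change, the electronic energy at B3LYP-D3(BJ)/def2-SVP in the gas phase lies 7.7 kcal/mol below the complex of the two partners; C7-B9 measures 1.57 Å (bond order 0.97), C6-Cl1 measures 1.79 Å (0.96), B9-Cl1 measures 2.68 Å (0.11).

The point at 75% of that stretch is not the path's end: its energy stands 7.1 kcal/mol above the minimum at the product end of the path. The step has a reaction energy of -14.8 kcal/mol in electronic energy between the minima at the two ends of the path at B3LYP-D3(BJ)/def2-SVP in the gas phase.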